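Looking at the five-membered ring on the board, the forecaster thought of a fragmentation that should cost a great deal. We have the reactant `C[C:9]1=[C:8](O)[CH2:4]O[C:7]1=O` on the left and the two products, `O=[C:7]1O[CH2:4]1` and `C[C:9]#[C:8]O`, on the right. Let us read the drawing ourselves. C4 is the ring methylene, bonded to C8 and to the ring oxygen. C7 is the carbonyl carbon, bonded to that same oxygen and to C9. C9 bears the methyl group and C8 the hydroxyl group. Between the two drawings C4-C8 breaks, C7-C9 breaks, and C4-C7 forms, which closes a three-membered ring of C4, C7 and the oxygen. The four reacting carbons make a ring of four atoms at the saddle point.

The forecaster reasoned that the products would lie high above the reactant. It reasoned that the three-membered lactone and the hydroxyl-bearing alkyne should both be costly species, while the reactant was thought to be a comfortable conjugated lactone. The forecaster judged that neither the methyl nor the hydroxyl group would help much. The forecaster concluded that the barrier should reflect the cost of cleaving two carbon-carbon single bonds against the return of one new bond and one pi bond. The forecaster inferred that the saddle point should look like the products. It expected C7-C9 to be largely severed there, and it expected the new C4-C7 bond to be substantially made.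

Now we ask what the geometry looks like. The calculation gives lengths of 1.63 Å for C4-C7 and 2.48 Å for C4-C8 and 1.59 Å for C7-C9 at the transition state. To ask how far each bond has changed we need a convention: bond orders are Wiberg bond orders in the IAO basis and charges are IAO charges, at B3LYP-D3(BJ)/def2-SVP on the data set's geometries. On the two breaking bonds, the bond order of C4-C8 at the transition state, 0.11, is smaller than that of C7-C9, 0.73. In shares of the change, C4-C8 has made 89% of its change in bond order at the transition state, and C7-C9 has made 29% of its change in bond order. For the forming bond, C4-C7 has made 71% of its change in bond order. The calculation also gives C8-C9 with a bond order of 1.97. Across the three, on average the three forming and breaking bonds stand at 63% of their change in bond order, and the calculation gives a synchronicity of 0.73 at the transition state.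

Next we ask how high the saddle point stands, and for that we fix our convention: unless something else is named, an energy here is an electronic energy at B3LYP-D3/TZVP in the gas phase, and a barrier is counted from the reactant as the data set optimised it on its own. The energies are the RGD1 data set's own, at B3LYP-D3/TZVP; the set assigned the saddle point to this reaction with a trained classifier and reports no path followed from it at a DFT level; bond orders and charges are ours, at B3LYP-D3(BJ)/def2-SVP on the data set's geometries. For the climb the calculation gives a 127.7 kcal/mol barrier in electronic energy at B3LYP-D3/TZVP in the gas phase (above the reactant as the data set optimised it on its own). For the two sides it gives a reaction energy of 87.5 kcal/mol in electronic energy at B3LYP-D3/TZVP in the gas phase (between the molecules of the two sides, each as the data set optimised it on its own). For the back reaction that leaves a reverse barrier of 40.2 kcal/mol in electronic energy at B3LYP-D3/TZVP in the gas phase (above the separate products, each as the data set optimised it on its own).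

We go through the guesses one at a time. On the height: the blind forecast of 88.0 kcal/mol for the barrier in electronic energy at B3LYP-D3/TZVP in the gas phase (above the reactant as the data set optimised it on its own) came out 39.7 kcal/mol too low. On the character of the saddle point: the blind forecast that the transition state would be late holds: this is a late transition state. On the forming bond: the blind forecast of 1.85 Å for C4-C7 at the transition state came out 0.22 Å too long. On the breaking bond next to the carbonyl carbon: the forecast of 2.20 Å for C7-C9 came out 0.61 Å too long.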